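Notes to self on this step: `COC(=O)[N:1]=[N+:9]=[N-:5].CCO[C:6](C)=[CH2:2]>>CCO[C@@:6]1(C)[N:5]=[N:9][N:1](C(=O)OC)[CH2:2]1`.

On seeing these structures the forecaster pictured an electron-poor azide meeting an electron-rich alkene. As drawn, from left to right, this step is a 1,3-dipolar cycloaddition of an azide to an alkene. Partner A is `COC(=O)[N:1]=[N+:9]=[N-:5]`, which bears N1, N5 and N9, and partner B is `[CH2:2]=[C:6](C)OCC`, which bears C2 and C6. N1 bears the ester group. The ethoxy group and a methyl group stand on C6, and C2 is the methylene end. Two bonds form, N1-C2 and N5-C6. The product carries a five-membered ring of three nitrogens and two carbons.

The forecaster reasoned that the ester group would drain density from the azide. It expected the ethoxy group to push density into the alkene and pile it onto C2. That should make C2 the nucleophilic end, but the forecaster mistook N1 for that carbon's natural electrophilic partner, which in an azide is the terminal nitrogen, here N5. The forecaster expected the two new bonds to form at quite different rates because it judged the push to be strongly polarized. N1-C2 should lead because C2 would be the unsubstituted, electron-rich end. Positive character building on C6 should be stabilised by the ethoxy oxygen and the methyl group. N5-C6 should lag at a clearly longer distance because C6 would be the substituted carbon. For the barrier, the forecaster reasoned that the donor-acceptor match should lower it against an unactivated azide-alkene pair. It also expected the bending of the azide and the substituted carbon to add some cost back. The forecaster judged the transition state to be central.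

Turning to the calculation: here the level is ωB97M-V/def2-TZVP//B3LYP-D3(BJ)/def2-SVP in the gas phase, energies are told in electronic energy and a barrier is measured from the separated molecules, save where something else is named. How high is the climb? With the saddle point and the minima on both sides kept as optimised at B3LYP-D3(BJ)/def2-SVP, the barrier in electronic energy above the separated molecules in the gas phase comes to 18.7 kcal/mol at B3LYP-D3(BJ)/def2-SVP, 23.4 kcal/mol at M06-2X/6-31G(d), 29.3 kcal/mol at M06-2X/def2-TZVP, 23.8 kcal/mol at ωB97X-D/def2-SVP and 26.7 kcal/mol at ωB97M-V/def2-TZVP. The blind forecast of 17.0 kcal/mol for the barrier in electronic energy above the separated molecules at ωB97M-V/def2-TZVP//B3LYP-D3(BJ)/def2-SVP in the gas phase proved 9.7 kcal/mol too low. Over the whole step the calculation arrives at a -28.3 kcal/mol reaction energy in electronic energy between the separate, relaxed molecules of the two sides at ωB97M-V/def2-TZVP//B3LYP-D3(BJ)/def2-SVP in the gas phase. On the frontier orbitals, the gap from the HOMO of partner B to the LUMO of partner A at B3LYP-D3(BJ)/def2-SVP, 4.7 eV, is smaller than the gap from the HOMO of partner A to the LUMO of partner B at B3LYP-D3(BJ)/def2-SVP, 9.1 eV.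

Next, the geometry of the saddle point, where the reacting atoms form a ring of five. On the ester-bearing nitrogen the optimised structure has an N1-C2 distance of 2.12 Å at the transition state. The forecast of 2.10 Å for N1-C2 proved 0.02 Å too short, which counts as a hit. At the ethoxy-bearing carbon the same structure has an N5-C6 distance of 2.17 Å. The forecast of 2.50 Å for N5-C6 proved 0.33 Å too long. For scale, the path ends with an N1-C2 distance of 1.45 Å at the product end of the path and an N5-C6 distance of 1.50 Å.

How far have the bonds come? Bond orders are Wiberg bond orders in the IAO basis and charges are IAO charges, at B3LYP-D3(BJ)/def2-SVP. Along the path the bonds change in one stage. The new bonds carry an N1-C2 bond order of 0.34 at the transition state and an N5-C6 bond order of 0.32. Inside the partners come an N1-N9 bond order of 1.33, a C2-C6 bond order of 1.43 and an N9-N5 bond order of 2.11. Between the partners, partner A has taken up 0.19 e of charge at the transition state. On average the two forming bonds stand at 35% of their change in bond order at the transition state. The two forming bonds also give a synchronicity of 0.99 at the transition state. The blind forecast that the transition state would be central does not hold: the transition state is early.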